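`c1ccc([C:4]2=[C:8](c3ncco3)[CH2:7][C:5](=[O:3])[CH2:1]2)cc1`

Bonds to break: C1-C5 and C7-C5, both at the ketone carbon C5, in `c1ccc([C:4]2=[C:8](c3ncco3)[CH2:7][C:5](=[O:3])[CH2:1]2)cc1>>[O+:3]#[C-:5].c1ccc([C:4](=[CH2:1])[C:8](c2ncco2)=[CH2:7])cc1`. No bond has to be made between atoms that start apart. The step drawn here, read from left to right, is a cheletropic loss of carbon monoxide from a cyclic ketone to a diene. The reactant is a five-membered ring, written out as C1, C4, C8, C7, C5. C5 carries O3 as its carbonyl oxygen. C1 and C7 are methylene carbons, one on each side of C5, with two hydrogens apiece. C4-C8 is the ring double bond, and C5 is bonded to neither of its atoms. C4 carries a phenyl group and is bonded to C1. C8 carries an oxazole ring and is bonded to C7; the link to the oxazole runs through the carbon that stands between its nitrogen and its oxygen. Two products are drawn. One is carbon monoxide, just C5 and O3, with a formal negative charge on C5 and a formal positive charge on O3. C5-O3, a double bond in the ketone, is drawn as a triple bond in this molecule. The other product is an open chain of four carbons, C1, C4, C8, C7 in that order: the diene. C1-C4 rises to a double bond, C8-C7 rises to a double bond, and C4-C8 drops to a single bond. C1 and C7 are the two terminal carbons of this chain. Every structure stays as optimised in the gas phase; a solvent model changes the energy alone; every barrier here is an electronic energy at B3LYP-D3(BJ)/def2-SVP; the zero of every barrier is the reactant at its lowest located minimum. For this step a barrier of 56.8 kcal/mol in the gas phase stands beside one of 58.1 kcal/mol in a conductor-like polarizable continuum model of toluene: the change of medium shifts the barrier by +1.3 kcal/mol. With 453 steps of this class counted, the median of the shifts is +1.1 kcal/mol, and +0.6 kcal/mol to +1.4 kcal/mol is the span of eight in ten; this step belongs to those counted and lies within that span. If a further step of this class is in question, add 1.1 kcal/mol to its barrier in the gas phase to estimate the one in the conductor-like model of toluene; the margin on that is 0.5 kcal/mol, the farthest that the span runs from its median; the margin is on the shift alone, not on how true the continuum model is. This step's barrier by the rule is 56.8 kcal/mol plus 1.1 kcal/mol, which is 57.9 kcal/mol; computed in the conductor-like model of toluene, the barrier is 58.1 kcal/mol, and that leaves 0.2 kcal/mol, inside the margin; the barrier in the gas phase, left as it is, lies 1.3 kcal/mol from the value computed in the conductor-like model of toluene.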